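`F[C:2]F.C[C:9](C)=[CH:4]c1ccoc1>>C[C:9]1(C)[C:2](F)(F)[C@H:4]1c1ccoc1`

`F[C:2]F.C[C:9](C)=[CH:4]C1OCCO1>>C[C:9]1(C)[C:2](F)(F)[C@@H:4]1C1OCCO1`

The pair shown is made of two reactions of a single class: from left to right as drawn, an addition of a singlet carbene to an alkene (cyclopropanation) each time.

Single change between the two structures: the group on C4, a 3-furyl ring in the 3-furyl member and a 1,3-dioxolan-2-yl ring in the 1,3-dioxolan-2-yl member. Left-hand side, in both members: two separate molecules. One is the carbene, with C2 carrying two fluorines. The other is the alkene, its double bond between C9 and C4; C9 has two methyl groups, C4 has one hydrogen and the varied group. Right-hand side: one molecule, a cyclopropane whose three ring atoms are C2, C4 and C9. Bonds, once for both members: C2-C9 and C2-C4 form, C9-C4 drops to a single bond, and no bond is gone outright. Note for later: the varied group sits directly on C4, an atom whose bonds change, as an alkene substituent on the left and a ring substituent on the right. The 3-furyl group is a five-membered ring of four carbons and one oxygen, joined to C4 through a carbon with no bond to the oxygen. The 1,3-dioxolan-2-yl group is a saturated five-membered ring of three carbons and two oxygens, joined to C4 through the carbon between both oxygens.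

For both members the reaction energy is taken between the separate, relaxed molecules of the two sides, right-hand side less left-hand side; in the solvent model no structure is relaxed again: reactants and products stand as optimised in the gas phase; the reaction energies compared are electronic ones, from the single level B3LYP-D3(BJ)/def2-SVP; a difference of 1.0 kcal/mol or less is too close to call; above that, the lower reaction energy is the more negative or less positive one.

The reaction energies in the gas phase are -54.0 kcal/mol (the 3-furyl member) and -57.4 kcal/mol (the 1,3-dioxolan-2-yl member), so that the 1,3-dioxolan-2-yl member lies 3.4 kcal/mol lower.

In a conductor-like polarizable continuum model of acetonitrile, -53.1 kcal/mol is computed as the reaction energy of the 3-furyl member, -56.7 kcal/mol as that of the 1,3-dioxolan-2-yl member, so that the 1,3-dioxolan-2-yl member lies 3.6 kcal/mol lower.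

The difference, the 1,3-dioxolan-2-yl member's reaction energy less the 3-furyl member's, is itself a reaction energy: that of a formal exchange, the 1,3-dioxolan-2-yl member's reaction run forwards and the 3-furyl member's run backwards.

From the gas phase to the conductor-like model of acetonitrile, +0.9 kcal/mol is the shift of the 3-furyl member's reaction energy and +0.7 kcal/mol that of the 1,3-dioxolan-2-yl member's; that takes the difference from -3.4 kcal/mol to -3.6 kcal/mol: a change of 0.2 kcal/mol.

Within the class (106 counted pairs from 78 reactions), one reaction energy shifts by 0.4 kcal/mol and a pair's difference by 0.2 kcal/mol (median sizes); in eight pairs out of ten the difference changes by 0.5 kcal/mol at most; for the 65 pairs that can be ranked in the gas phase, the ranking in the conductor-like model of acetonitrile is the same in 64, reversed in none and too close to call in 1; that count includes this pair.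

For one more pair from the class, the difference in the gas phase serves as the estimate in the conductor-like model of acetonitrile, to within 0.5 kcal/mol eight times out of ten; the ranking is kept in 64 of 65 ranked pairs; one reaction energy alone shifts by 0.4 kcal/mol in the median, at least double the 0.2 kcal/mol of a difference; the 0.5 kcal/mol reflects how the differences scatter, not how accurate the continuum model is.

For this pair the rule is off by 0.2 kcal/mol, a miss within the 0.5 kcal/mol that covers eight pairs in ten; the ranking is the same both times: the 1,3-dioxolan-2-yl member lies lower in the gas phase and in the conductor-like model of acetonitrile.

How often such an estimate holds was counted on some computed cases of the class; for further cases it may hold less often.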